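Drawn with its labels, the case under discussion is `CC[N:3]=[N+:5]=[N-:1].C[C:2]#[C:7]C1OCCO1>>CC[n:3]1[n:5][n:1][c:2](C)[c:7]1C1OCCO1`. An ethyl group sits on N3 at one end of the azide, and N1 at the other end carries no substituent. On the alkyne, C2 bears a methyl group and C7 bears a dioxolane ring, joined through its acetal carbon. As drawn, from left to right, this step is a 1,3-dipolar cycloaddition of an azide to an alkyne. Two bonds form, N3-C7 and N1-C2, and the product `CC[n:3]1[n:5][n:1][c:2](C)[c:7]1C1OCCO1` carries a five-membered ring. In that ring the ethyl group and the dioxolane ring stand on adjacent atoms, N3 and C7.

The forecaster judged both partners to be unactivated, and it reasoned that the orbital gap with the azide would be large. It expected that gap to set the height of the barrier. It expected the inductive pull of the two dioxolane oxygens to lower the barrier only slightly. The forecaster thought that the adjacent ethyl and dioxolane groups would add some cost at the saddle point. The step was expected to run downhill because two sigma bonds and a new ring would replace pi bonding, and the same adjacent groups were expected to temper this slightly.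

Turning to energies, energies are given in electronic energy at ωB97M-V/def2-TZVP//B3LYP-D3(BJ)/def2-SVP in the gas phase and a barrier is counted from the complex of the two partners, unless something else is named. The calculation gives a barrier of 22.9 kcal/mol at ωB97M-V/def2-TZVP//B3LYP-D3(BJ)/def2-SVP in the gas phase, in electronic energy, above the complex of the two partners. The blind forecast of 27.0 kcal/mol for the barrier in electronic energy above the complex of the two partners at ωB97M-V/def2-TZVP//B3LYP-D3(BJ)/def2-SVP in the gas phase proved 4.1 kcal/mol too high.

That electronic value is the starting point for the other kinds of energy. Next in the sequence stands a barrier of 22.9 kcal/mol at ωB97M-V/def2-TZVP//B3LYP-D3(BJ)/def2-SVP in the gas phase, in electronic energy with zero-point energy, above the complex of the two partners. Enthalpy yields a barrier of 21.9 kcal/mol at ωB97M-V/def2-TZVP//B3LYP-D3(BJ)/def2-SVP in the gas phase, in enthalpy, above the complex of the two partners. Free energy enters as a barrier of 24.6 kcal/mol at ωB97M-V/def2-TZVP//B3LYP-D3(BJ)/def2-SVP in the gas phase, in free energy (harmonic, 1 atm), above the complex of the two partners. The other standard state brings a barrier of 24.6 kcal/mol at ωB97M-V/def2-TZVP//B3LYP-D3(BJ)/def2-SVP in the gas phase, in free energy (harmonic, 1 M), above the complex of the two partners. The treatment of low modes after Grimme places the entropy of each vibration between that of a harmonic oscillator and that of a free rotor, closer to the rotor the softer the vibration, while zero-point energy and enthalpy stay harmonic. Under that treatment the barrier appears as a barrier of 24.1 kcal/mol at ωB97M-V/def2-TZVP//B3LYP-D3(BJ)/def2-SVP in the gas phase, in free energy (low modes after Grimme, 1 atm), above the complex of the two partners. Its companion for the other standard state is a barrier of 24.1 kcal/mol at ωB97M-V/def2-TZVP//B3LYP-D3(BJ)/def2-SVP in the gas phase, in free energy (low modes after Grimme, 1 M), above the complex of the two partners.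

The geometries stay fixed while the level varies, and the barrier in electronic energy above the complex of the two partners in the gas phase, always with the saddle point and the minima on both sides as optimised at B3LYP-D3(BJ)/def2-SVP, comes to 19.6 kcal/mol at B3LYP-D3(BJ)/def2-SVP, 23.8 kcal/mol at M06-2X/6-311+G(d,p), 25.4 kcal/mol at M06-2X/def2-TZVP, 20.5 kcal/mol at PBE0-D3(BJ)/def2-TZVP and 22.9 kcal/mol at ωB97M-V/def2-TZVP. The level of the geometries themselves then serves as the point of comparison. With B3LYP-D3(BJ)/def2-SVP as the reference, M06-2X/6-311+G(d,p)//B3LYP-D3(BJ)/def2-SVP gives a barrier, counted from the complex of the two partners, that is 4.2 kcal/mol higher, in electronic energy in the gas phase. For the other basis set of the same functional, with B3LYP-D3(BJ)/def2-SVP as the reference, M06-2X/def2-TZVP//B3LYP-D3(BJ)/def2-SVP gives a barrier, counted from the complex of the two partners, that is 5.8 kcal/mol higher, in electronic energy in the gas phase. The remaining functional completes the comparison: with B3LYP-D3(BJ)/def2-SVP as the reference, PBE0-D3(BJ)/def2-TZVP//B3LYP-D3(BJ)/def2-SVP moves the barrier, counted from the complex of the two partners, by no more than 0.9 kcal/mol, in electronic energy in the gas phase: the two values count as about the same.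

Solvent enters last, through four continuum treatments. Going from the gas phase to a conductor-like polarizable continuum model of acetonitrile at B3LYP-D3(BJ)/def2-SVP, in electronic energy, moves the barrier, counted from the complex of the two partners, by 0.4 kcal/mol: the two values count as about the same, and going from the gas phase to the SMD (solvation model based on density) continuum model of acetonitrile at B3LYP-D3(BJ)/def2-SVP, in electronic energy, moves the barrier, counted from the complex of the two partners, by 0.1 kcal/mol: the two values count as about the same. The second pair concerns the other medium: going from the gas phase to a conductor-like polarizable continuum model of toluene at B3LYP-D3(BJ)/def2-SVP, in electronic energy, moves the barrier, counted from the complex of the two partners, by 0.2 kcal/mol: the two values count as about the same, and going from the gas phase to the SMD (solvation model based on density) continuum model of toluene at B3LYP-D3(BJ)/def2-SVP, in electronic energy, moves the barrier, counted from the complex of the two partners, by 0.2 kcal/mol: the two values count as about the same.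

The path ends with a -68.8 kcal/mol reaction energy at B3LYP-D3(BJ)/def2-SVP in the gas phase, in electronic energy, between the minima at the two ends of the path. The step also shows a -70.8 kcal/mol reaction energy at ωB97M-V/def2-TZVP//B3LYP-D3(BJ)/def2-SVP in the gas phase, in electronic energy, between the minima at the two ends of the path. The blind forecast of -62.0 kcal/mol for the reaction energy in electronic energy between the minima at the two ends of the path at ωB97M-V/def2-TZVP//B3LYP-D3(BJ)/def2-SVP in the gas phase proved 8.8 kcal/mol too high.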